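`O=[C:3]=[C:2](F)F.CC[C:4]#[C:6]C(C)(C)C`

Notes to self, for later, on what "the barrier" means for one saddle point. Start with the drawing. C2 carries two fluorines and C3 carries the oxygen, and these two carbons are doubly bonded to each other. On the alkyne, C4 bears an ethyl group and C6 bears a tert-butyl group. The reaction as drawn is `O=[C:3]=[C:2](F)F.CC[C:4]#[C:6]C(C)(C)C>>CC[C:4]1=[C:6](C(C)(C)C)[C:3](=O)[C:2]1(F)F`.

The step drawn here, read from left to right, is a [2+2] cycloaddition of a ketene with an alkyne to a cyclobutenone.

The two carbons of the alkyne carry different groups and the two carbons of the ketene differ as well, so the drawing pairs C2 with C4 and C3 with C6. Two bonds form, C2-C4 and C3-C6. C2-C3 drops to a single bond, C4-C6 drops from a triple to a double bond, and the oxygen stays on C3 as a carbonyl group. The product is drawn with a four-membered ring.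

Open questions. How high is the saddle point on this path? What happens to that number when the kind of energy changes? What happens when the geometries stay and the level changes? Where does the step end up?

For these notes, energies are given in electronic energy at ωB97M-V/def2-TZVP//B3LYP-D3(BJ)/def2-SVP in the gas phase and a barrier is counted from the complex of the two partners, unless something else is named. The climb to the saddle point comes out as a 5.6 kcal/mol barrier above the complex of the two partners, in electronic energy at ωB97M-V/def2-TZVP//B3LYP-D3(BJ)/def2-SVP in the gas phase.

Now the kinds of energy, one after another, all for this same saddle point. Zero-point energy is the term to bring in now, which leaves a 5.6 kcal/mol barrier above the complex of the two partners, in electronic energy with zero-point energy at ωB97M-V/def2-TZVP//B3LYP-D3(BJ)/def2-SVP in the gas phase. Enthalpy is the next kind, and the calculation has a 4.6 kcal/mol barrier above the complex of the two partners, in enthalpy at ωB97M-V/def2-TZVP//B3LYP-D3(BJ)/def2-SVP in the gas phase. Worth writing down beside that: at B3LYP-D3(BJ)/def2-SVP in the gas phase, enthalpy in place of electronic energy moves the barrier, counted from the complex of the two partners, by 1.0 kcal/mol: the two values count as about the same.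

The free energy of activation is the gap in free energy between the saddle point and the starting minimum, the quantity that goes into a rate constant. Its harmonic form gives an 8.5 kcal/mol barrier above the complex of the two partners, in free energy (harmonic, 1 atm) at ωB97M-V/def2-TZVP//B3LYP-D3(BJ)/def2-SVP in the gas phase. A separate treatment of the low modes gives a 7.2 kcal/mol barrier above the complex of the two partners, in free energy (low modes after Grimme, 1 atm) at ωB97M-V/def2-TZVP//B3LYP-D3(BJ)/def2-SVP in the gas phase. On the geometry's own level, at B3LYP-D3(BJ)/def2-SVP in the gas phase, free energy (low modes after Grimme, 1 atm) in place of electronic energy raises the barrier, counted from the complex of the two partners, by 1.6 kcal/mol.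

The last switch is the standard state. The harmonic treatment then carries an 8.5 kcal/mol barrier above the complex of the two partners, in free energy (harmonic, 1 M) at ωB97M-V/def2-TZVP//B3LYP-D3(BJ)/def2-SVP in the gas phase. The low-mode treatment carries a 7.2 kcal/mol barrier above the complex of the two partners, in free energy (low modes after Grimme, 1 M) at ωB97M-V/def2-TZVP//B3LYP-D3(BJ)/def2-SVP in the gas phase.

Next, keep the structures as they are and change the level of theory instead. Side by side, on the geometries optimised at B3LYP-D3(BJ)/def2-SVP, the saddle point's and those of the minima on both sides, the barrier in electronic energy above the complex of the two partners in the gas phase comes to 4.2 kcal/mol at B3LYP-D3(BJ)/def2-SVP, 5.0 kcal/mol at B3LYP/6-31G(d), 5.8 kcal/mol at ωB97X-D/def2-SVP and 5.6 kcal/mol at ωB97M-V/def2-TZVP. Now each against the level of the geometry: in electronic energy in the gas phase, the change from B3LYP-D3(BJ)/def2-SVP to B3LYP/6-31G(d)//B3LYP-D3(BJ)/def2-SVP moves the barrier, counted from the complex of the two partners, by 0.8 kcal/mol: the two values count as about the same. Likewise, in electronic energy in the gas phase, the change from B3LYP-D3(BJ)/def2-SVP to ωB97X-D/def2-SVP//B3LYP-D3(BJ)/def2-SVP raises the barrier, counted from the complex of the two partners, by 1.6 kcal/mol.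

Last question: where does the step lead, once the ring has closed? The calculation has a -66.6 kcal/mol reaction energy between the minima at the two ends of the path, in electronic energy at B3LYP-D3(BJ)/def2-SVP in the gas phase. The step ends with a -68.4 kcal/mol reaction energy between the minima at the two ends of the path, in electronic energy at ωB97M-V/def2-TZVP//B3LYP-D3(BJ)/def2-SVP in the gas phase.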